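`COC(=O)[C:4](C#N)=[N+:3]=[N-:5].N#CC[N:1]=[CH2:8]`

Two groups, a methyl ester group and a cyano group, sit on the carbon C4 in `COC(=O)[C:4](C#N)=[N+:3]=[N-:5].N#CC[N:1]=[CH2:8]>>COC(=O)[C@@:4]1(C#N)[N:3]=[N:5][N:1](CC#N)[CH2:8]1`. As drawn, from left to right, this step is a 1,3-dipolar cycloaddition of a diazo compound to an imine. C4 is double-bonded to N3, which bears the positive formal charge, and N3 is double-bonded to the terminal nitrogen N5, which bears the negative formal charge. In the imine, N1 carries a cyanomethyl group and is double-bonded to C8, a methylene end with hydrogens as its only substituents. Two bonds form: C4-C8 joins the diazo carbon to the imine carbon, and N5-N1 joins the terminal nitrogen of the diazo group to the imine nitrogen. C4-N3 drops to a single bond, and C8-N1 drops to a single bond. The new ring in the product is five-membered and carries no formal charge. In that ring C4 bears four different substituents, the ester group, the cyano group, N3 and C8, and is a stereocentre, while N1 bears the cyanomethyl group and single bonds to N5 and C8. Gas phase, electronic energies, barriers from the separated molecules; the geometries come from B3LYP-D3(BJ)/def2-SVP. -2.4 kcal/mol: by so much this step's barrier moves from M06-2X/def2-TZVP, 25.0 kcal/mol, to ωB97M-V/def2-TZVP, 22.6 kcal/mol. Eight of ten of the 67 steps of its class computed alike show a move between -2.4 kcal/mol and -0.9 kcal/mol, with a median of -1.8 kcal/mol: this step lies at the lower edge of that span. Take the barrier at M06-2X/def2-TZVP of a next step computed alike and add the median of its class; the barrier at ωB97M-V/def2-TZVP should lie within 0.9 kcal/mol of that: of the steps counted, eight of ten or more bear that out. With nothing added this step's barrier at M06-2X/def2-TZVP lies 2.4 kcal/mol from the one at ωB97M-V/def2-TZVP; the class's median brings it to 23.2 kcal/mol, which is 0.6 kcal/mol off: within the allowance. This step belongs to the 67 steps counted.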